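In `CC(C)Oc1ccc([N:5]2[CH2:9][C:6]2(C#N)C#N)cc1>>CC(C)Oc1ccc([N+:5](=[CH2:9])[C-:6](C#N)C#N)cc1` the bond that has to break is C6-C9, and no new link between two atoms has to be made. Read like a reaction scheme at the hood, this is a one-molecule change: one species goes in, one comes out, with nothing added and nothing lost. The starting material is a neutral molecule built around a three-membered ring of one nitrogen and two carbons. N5 is the ring nitrogen, joined to the ring carbons C6 and C9 and to a benzene ring, which gives it three bonds to carbon and no hydrogen. That benzene ring carries an isopropoxy group para to N5, attached through its oxygen, and the oxygen in turn holds a carbon with two methyl groups. C6 carries two cyano groups on the one carbon and has no hydrogen. C9 is a plain methylene, with two hydrogens and no other group. The product is an open chain running from C9 through N5 to C6, with the three-membered ring gone. In it N5-C9 rises to a double bond, N5 now bears a formal positive charge, C6 now bears a formal negative charge, and C9 is a methylene end. This reaction's class has a card (the numbers of one class's reactions, counted together), which rests on 49 reactions of our own computing; each is, as drawn, a ring opening of an aziridine to an azomethine ylide; all of them start from an aziridine-2,2-dicarbonitrile with an aryl or hetaryl group on nitrogen. All energies here are electronic, at ωB97M-V/def2-TZVP//B3LYP-D3(BJ)/def2-SVP in the gas phase, and a barrier is measured from the minimum at the reactant end of the path. 32.6 kcal/mol is the card's median barrier, and 32.1 kcal/mol to 33.5 kcal/mol holds eight of ten of its barriers. The card checks itself: one member is left out and estimated by the median of the rest, and so each in turn; the mean miss is 0.6 kcal/mol, and 98% of the members are met within two kcal/mol. Made without this reaction, the estimate is 32.6 kcal/mol. Computed, this reaction's barrier comes to 31.6 kcal/mol. Among the card's barriers this one lies under the lower end of the span that holds eight of ten. The estimate stands 1.0 kcal/mol too high, which is larger than the 0.6 kcal/mol that the card errs by on the mean. At the saddle point, in eight of ten of the card's reactions C6-C9 measures between 2.00 Å and 2.02 Å; the card's estimate is 2.01 Å, the calculated length 1.99 Å.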